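Read the groups off the drawing, `C[CH2:7][C:2](=O)[CH:1]=[N+:6]=[N-:3]>>C[CH2:7][CH:1]=[C:2]=O.[N:6]#[N:3]`: on the left, a carbonyl carbon, C2, carries an ethyl group through its methylene carbon C7, and next to it stands C1, which bears one hydrogen and a diazo group. The step drawn here, read from left to right, is a Wolff rearrangement.

What is C1 in the reactant? It is the carbon of the diazo group, joined to N6, and N6 is joined in turn to the end nitrogen, N3. As drawn, N6 carries the positive formal charge and N3 the negative one, and the molecule as a whole is neutral. C2 has three neighbours: the carbonyl oxygen, C7 and C1. C7 has two hydrogens and the methyl group of the ethyl group.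

Which bonds change? Two bonds break and one forms. C7-C2 breaks and C7-C1 forms: the ethyl group stays whole, and on the right-hand side it is bound to C1, which keeps its one hydrogen. C1-N6 breaks, and the two nitrogens leave the carbon skeleton as a separate molecule. The C2-C1 bond rises to a double bond, and the carbonyl oxygen stays on C2. The N6-N3 bond is drawn double on the left and triple on the right. What stands on the right, then? Two molecules, neither with a formal charge: the ketene `CCC=C=O` and dinitrogen, `N#N`.

Barriers from the reactant at its lowest located minimum, in electronic energy, in the gas phase, on geometries optimised at B3LYP-D3(BJ)/def2-SVP. At B3LYP-D3(BJ)/def2-SVP this step's barrier is 44.5 kcal/mol, at ωB97M-V/def2-TZVP 34.1 kcal/mol: a move by -10.4 kcal/mol. For that change the class's median is -10.2 kcal/mol over 101 steps computed alike; eight of ten lie between -11.1 kcal/mol and -8.2 kcal/mol; this step lies inside that span. For a next step of this class computed alike: add the class's median to the barrier at B3LYP-D3(BJ)/def2-SVP and allow for 2.0 kcal/mol: in eight of ten or more of these steps the sum lay that near the barrier at ωB97M-V/def2-TZVP. This step's own sum, 34.3 kcal/mol, misses its barrier at ωB97M-V/def2-TZVP by 0.2 kcal/mol: within the allowance; taken as it is, the barrier at B3LYP-D3(BJ)/def2-SVP misses that at ωB97M-V/def2-TZVP by 10.4 kcal/mol; this step is itself among the 101 steps counted.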